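`CCO[C:7]1=[CH:3][CH:1]=[CH:9][C:4](C)(C)[S:5]1`

"What does the group on C7 do to the opening of these two sulfur rings?" you ask.

Let us start with what the drawings show. The ethoxy member reacts as `CCO[C:7]1=[CH:3][CH:1]=[CH:9][C:4](C)(C)[S:5]1>>CCO[C:7](/[CH:3]=[CH:1]\[CH:9]=[C:4](C)C)=[S:5]`, and the difluoromethyl member reacts as `C[C:4]1(C)[CH:9]=[CH:1][CH:3]=[C:7](C(F)F)[S:5]1>>C[C:4](C)=[CH:9]/[CH:1]=[CH:3]\[C:7](C(F)F)=[S:5]`. Walk round the ring and you meet six atoms: S5, C7, C3, C1, C9 and C4. C4 carries two methyl groups and is bonded to S5. C7 is the other ring neighbour of S5, and it bears the group that varies, ethoxy in one member and difluoromethyl in the other. Nothing else differs between the two.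

Now read the step itself. S5-C4 breaks. S5-C7, C3-C1 and C9-C4 rise to double bonds, C7-C3 and C1-C9 drop to single bonds, and the ring opens to a chain with a carbon-sulfur double bond at C7. The varied group therefore stands on the atom next to the breaking bond, at the carbon that ends up doubly bonded to sulfur.

From these structures the forecaster reasoned that the oxygen on C7 should feed lone-pair density into the developing thiocarbonyl. It reasoned that the same donation should help S5 let go of C4. The forecaster judged that the ethoxy group would also stabilise the reactant, to a weaker degree than the thiocarbonyl side. It reasoned that the difluoromethyl group could not donate and would make C7 more electron poor. The forecaster expected the ethoxy member to open with the lower barrier, and it guessed a definite size for the gap.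

The setting, unless another is named: electronic energy, ωB97M-V/def2-TZVP//B3LYP-D3(BJ)/def2-SVP, the gas phase; a barrier is measured from the reactant at its lowest located minimum. On the order of the two members, the blind forecast that the ethoxy member would have the lower barrier holds: the barrier in electronic energy above the reactant at its lowest located minimum at ωB97M-V/def2-TZVP//B3LYP-D3(BJ)/def2-SVP in the gas phase for the difluoromethyl member, 31.2 kcal/mol, is higher than that for the ethoxy member, 25.4 kcal/mol. The blind forecast of 3.0 kcal/mol for the gap by which the ethoxy member would lie below the other, both barriers taken in electronic energy above the reactant at its lowest located minimum at ωB97M-V/def2-TZVP//B3LYP-D3(BJ)/def2-SVP in the gas phase, came out 2.8 kcal/mol too small. In the calculation, the barrier in electronic energy above the reactant at its lowest located minimum at ωB97M-V/def2-TZVP//B3LYP-D3(BJ)/def2-SVP in the gas phase of the difluoromethyl member lies 5.8 kcal/mol above that of the ethoxy member.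

Now look at each transition state, beginning with the bond that breaks, S5-C4. For this bond, by bond order is meant the Wiberg bond order in the IAO basis, at B3LYP-D3(BJ)/def2-SVP. The transition state is late in both members. Set side by side, the share of its change in bond order that S5-C4 has made at the transition state of the ethoxy member, 60%, is smaller than that at the transition state of the difluoromethyl member, 74%.

The step ends at the open chain, and there the reaction energy in electronic energy between the reactant and the product, each at its lowest located minimum at ωB97M-V/def2-TZVP//B3LYP-D3(BJ)/def2-SVP in the gas phase for the difluoromethyl member, 19.0 kcal/mol, is higher than that for the ethoxy member, 5.5 kcal/mol.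

Does the share of change in S5-C4 at the transition state go along with the barrier here?

In this pair the lower barrier in electronic energy above the reactant at its lowest located minimum at ωB97M-V/def2-TZVP//B3LYP-D3(BJ)/def2-SVP in the gas phase goes with the smaller share of its change in bond order that S5-C4 has made at the transition state.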